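Let's start with the ring of reacting atoms, and keep the reaction as drawn in front of you: `C/[N+:8]([O-:7])=[CH:6]/c1cccs1.FC(F)[C:4]#[CH:5]>>C[N:8]1[O:7][CH:5]=[C:4](C(F)F)[C@@H:6]1c1cccs1`. As drawn, from left to right, this step is a 1,3-dipolar cycloaddition of a nitrone to an alkyne.

What can you read off the structures? On the left, C6 is double-bonded to N8 and carries the thiophene ring. N8 carries a methyl group and a formal positive charge, and O7, bonded to N8, carries a formal negative charge. In the second partner, C4 and C5 share a triple bond, C4 bears the difluoromethyl group, and C5 is the terminal carbon.

Which bonds must change? C6-C4 forms and O7-C5 forms. C6-N8 drops to a single bond, and C4-C5 is a double bond in the product. At the saddle point, C4, C5, O7, N8 and C6 form a ring of five atoms.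

The saddle point and the minima on both sides were optimised at B3LYP-D3(BJ)/def2-SVP. Every other level in this case is a single point on those geometries. That leaves two questions for you. How high is the barrier at the geometry's own level? And how far does the number differ at each of the other levels?

The level is B3LYP-D3(BJ)/def2-SVP in the gas phase, the energies are given in electronic energy and a barrier is counted from the complex of the two partners, unless something else is named. So what is the height of the saddle point? The calculation arrives at a 17.4 kcal/mol barrier above the complex of the two partners, in electronic energy at B3LYP-D3(BJ)/def2-SVP in the gas phase. And the two ends of the path? Here you have a reaction energy that comes to -38.2 kcal/mol between the minima at the two ends of the path, in electronic energy at B3LYP-D3(BJ)/def2-SVP in the gas phase.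

Now take the basis sets one after another. What does the single point at B3LYP-D3(BJ)/6-31G(d) give? For the saddle point you get a 16.6 kcal/mol barrier above the complex of the two partners, in electronic energy at B3LYP-D3(BJ)/6-31G(d)//B3LYP-D3(BJ)/def2-SVP in the gas phase. The ends of the path come with a reaction energy that comes to -39.3 kcal/mol between the minima at the two ends of the path, in electronic energy at B3LYP-D3(BJ)/6-31G(d)//B3LYP-D3(BJ)/def2-SVP in the gas phase. How large is the shift? Set against B3LYP-D3(BJ)/def2-SVP, B3LYP-D3(BJ)/6-31G(d)//B3LYP-D3(BJ)/def2-SVP moves the barrier, counted from the complex of the two partners, by 0.8 kcal/mol: the two values count as about the same; both barriers are in electronic energy in the gas phase.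

Then comes the other functional, at PBE0-D3(BJ)/def2-TZVP. What stands there? The saddle point comes out with a 17.0 kcal/mol barrier above the complex of the two partners, in electronic energy at PBE0-D3(BJ)/def2-TZVP//B3LYP-D3(BJ)/def2-SVP in the gas phase. For the ends of the path, you find a reaction energy that comes to -42.8 kcal/mol between the minima at the two ends of the path, in electronic energy at PBE0-D3(BJ)/def2-TZVP//B3LYP-D3(BJ)/def2-SVP in the gas phase. And the shift here? Set against B3LYP-D3(BJ)/def2-SVP, PBE0-D3(BJ)/def2-TZVP//B3LYP-D3(BJ)/def2-SVP moves the barrier, counted from the complex of the two partners, by 0.4 kcal/mol: the two values count as about the same; both barriers are in electronic energy in the gas phase.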